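Which groups sit on the reacting atoms? The reaction as drawn is `N#CC[N:8]=[N+:6]=[N-:3].CO/[CH:4]=[CH:9]/C>>CO[C@H:4]1[N:3]=[N:6][N:8](CC#N)[C@@H:9]1C`. One partner holds the azide chain N8, N6, N3, and N8 carries a cyanomethyl group, so the cyano group stands one methylene away from the chain. N6 bears the formal positive charge and N3 the formal negative one. The other partner holds one carbon-carbon double bond, C9-C4: C4 carries a methoxy group through its oxygen, C9 carries a methyl group, and each of these two carbons also bears one hydrogen.

Which atoms join? The product is `CO[C@H:4]1[N:3]=[N:6][N:8](CC#N)[C@@H:9]1C`. N3 is bonded to C4 there and N8 to C9, so each end of the azide chain has found one carbon of the double bond. The terminal nitrogen N3 thus sits on the carbon with the methoxy group, and N8, with its cyanomethyl group, sits on the carbon with the methyl group. N8-C9 forms, N3-C4 forms, and C9-C4 drops to a single bond.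

What does the product look like? C4, N3, N6, N8 and C9 make up a five-membered ring. N6-N3 is drawn as a double bond in that ring, N8 is a neutral nitrogen with three single bonds, and the drawing shows no formal charges. The methoxy and methyl groups stand on neighbouring ring carbons, and the cyano group appears unchanged on both sides of the arrow. At the saddle point the reacting atoms form a ring of five atoms.

How high is that saddle point?

Energies are electronic, at B3LYP-D3(BJ)/def2-SVP; the barrier is counted from the complex of the two partners; each number in a solvent rests on single points at the gas-phase geometries and is set against the gas phase; 0.5 kcal/mol or less counts as about the same. The calculation finds a barrier of 18.9 kcal/mol in the gas phase.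

With the conductor-like model, acetonitrile raises the barrier by 0.6 kcal/mol; toluene raises it by 0.3 kcal/mol: the second counts as about the same as in the gas phase. With SMD, acetonitrile raises the barrier by 0.1 kcal/mol; toluene lowers it by 0.4 kcal/mol: both count as about the same as in the gas phase. The two continuum models part most for toluene: SMD gives a barrier 0.7 kcal/mol lower than the conductor-like model.

By charge is meant the IAO charge. The labelled atoms are N8, N6 and N3 of the azide chain and C4 and C9 of the carbon-carbon double bond: N8-C9 and N3-C4 form, N8-N6 drops to a single bond, C9-C4 drops to a single bond, and N6-N3 is drawn double on both sides. At the transition state the labelled atoms bear 0.27 e less charge, signs aside, than at the reactant end of the path. In every 100 steps computed alike whose labelled atoms bear over 0.10 e less charge, signs aside, at the transition state, acetonitrile in the conductor-like model lowers the barrier in 31, raises it in 32 and leaves it about the same in 37: this step belongs to the 32 with the higher barrier; in SMD acetonitrile leaves this step's barrier about the same.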